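`C/[N:6]=[N+:5](\C)[N-:8]c1ccccc1.FC(F)(F)[C:9]#[CH:3]>>C[N:6]1[N:5](C)[N:8](c2ccccc2)[CH:3]=[C:9]1C(F)(F)F`

`COC(=O)C[N-:8]/[N+:5](C)=[N:6]/C.FC(F)(F)[C:9]#[CH:3]>>COC(=O)C[N:8]1[N:5](C)[N:6](C)[C:9](C(F)(F)F)=[CH:3]1`

Each of the two reactions drawn here, read from left to right, is a 1,3-dipolar cycloaddition of an azimine to an alkyne.

Same in both: the alkyne, a terminal one, with a hydrogen on C3 and a trifluoromethyl group on C9. Also the same is the three-nitrogen chain of the azimine, N6-N5-N8. N6 carries a methyl group and is drawn double-bonded to N5; N5 carries the other methyl group and the formal plus charge; N8 carries the formal minus charge and the one group that differs.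

Two bonds form in each reaction: N6-C9 and N8-C3. The two ends of the chain close onto the two alkyne carbons. Nothing in the drawing breaks outright. N6-N5 drops to a single bond, and C9-C3 drops to a double bond.

The changed group stands directly on N8, an atom that gains a new bond. In the phenyl member, N8 is bonded straight to a carbon of the benzene ring. In the (methoxycarbonyl)methyl member, N8 is bonded to a methylene carbon, and that methylene carries a methyl ester group.

Each product is a neutral five-membered ring of N6, N5, N8, C3 and C9, with no formal charges left. Going round it: N5 with its methyl group stands between N6 and N8, C9 with its trifluoromethyl group is bonded to N6, and C3 with its hydrogen is bonded to N8.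

Both members' barriers are counted from the separated molecules; a gap is called only where it is larger than 1.0 kcal/mol; every barrier below is an electronic energy at B3LYP-D3(BJ)/def2-SVP; both media use one set of geometries, optimised in the gas phase.

In the gas phase, the phenyl member has a barrier of 6.7 kcal/mol and the (methoxycarbonyl)methyl member one of 6.9 kcal/mol: 0.2 kcal/mol apart, and so too close to call.

The phenyl member's barrier stands at 9.4 kcal/mol and the (methoxycarbonyl)methyl member's at 10.6 kcal/mol in a conductor-like polarizable continuum model of acetonitrile, a gap of 1.2 kcal/mol with the phenyl member as the lower.

With the change of medium the phenyl member's barrier moves by +2.7 kcal/mol and the (methoxycarbonyl)methyl member's by +3.7 kcal/mol; the gap, the (methoxycarbonyl)methyl member's barrier less the phenyl member's, goes from +0.2 kcal/mol to +1.2 kcal/mol: a move of 1.0 kcal/mol.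

Among 354 counted pairs that 297 reactions of the class form, the sizes of the moves have these medians: 3.7 kcal/mol for a barrier, 1.1 kcal/mol for a gap; for eight of ten gaps the move is 2.1 kcal/mol or less; of the 213 pairs with a called gap in the gas phase the order is the same in the conductor-like model of acetonitrile for 173, the other way round for 2 and too close to call for 38; the class's count takes in this pair too.

For a further pair of this class, the gap in the conductor-like model of acetonitrile is estimated as the gap in the gas phase, plus or minus 2.1 kcal/mol in eight cases of ten; against a gap's 1.1 kcal/mol, a barrier's own median move is 3.7 kcal/mol: twice as much or more; none of these numbers says how accurate the continuum model is.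

This pair's gap moves by 1.0 kcal/mol, within the allowance of 2.1 kcal/mol; the order of the two is too close to call in the gas phase and called in the conductor-like model of acetonitrile, with the phenyl member the lower.

How often such an estimate holds was counted on some computed cases of the class; for further cases it may hold less often.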